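`[CoH:1]<-1(<-[C-]#[O+])(<-[C-]#[O+])(<-[P:5](C)(C)C)<-[CH:2](=[CH2:3]1)CN(C1NCCN=1)c1c(Br)cccc1Br`

Next to Co1 I find a hydride, H1, and an alkene held side-on through C2 and C3: `[CoH:1]<-1(<-[C-]#[O+])(<-[C-]#[O+])(<-[P:5](C)(C)C)<-[CH:2](=[CH2:3]1)CN(C1NCCN=1)c1c(Br)cccc1Br>>[Co:1](<-[C-]#[O+])(<-[C-]#[O+])(<-[P:5](C)(C)C)[C@H:2](CN(c1c(Br)cccc1Br)C1=NCCN1)[CH3:3]`. At the start Co1 carries trimethylphosphine and two carbon monoxide ligands. I look at the alkene first. C3 is its end carbon, a methylene. C2 carries a hydrogen and the side chain. That side chain ends in an amine nitrogen with a dibromophenyl group and an imidazoline ring. I set that end aside for now. My attention stays on the metal. Then I compare the other half of the drawing. There C2 is bonded to Co1 as an alkyl carbon, and C3 has become a methyl group carrying the former H1. The phosphine and the carbonyls stay on Co1 in both halves.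

Now I name the event. The step is a hydride shift from cobalt to the end carbon of a bound alkene. I write the change out by atoms. C3-H1 forms while Co1-H1 and Co1-C3 turn into an agostic contact. OrbMol v2 (a neural network potential) yielded both geometries and energies; OrbMol v2 aims to copy ωB97M-V/def2-TZVPD, and a small network trained at that level on like steps corrected both geometries and energies.

The drawing leaves several things open, and I ask them in turn. Which spin state does the complex take? The complex was computed as a singlet at all three points. Where does P5 stand relative to H1? At the start P5 stands opposite H1 on Co1, and at the end it stands beside H1. How many arrangements of the ligands were treated? One arrangement of the ligands was computed. Did any other part of the molecule get a trial? No other reactive group of the molecule was examined. This is a single step of the cycle, from a complex taken as already formed. How does the alkene lie against the hydride at the outset? The alkene starts turned across the bond from Co1 to H1 and must line up on the way. What becomes of H1 and C3 at the metal after the shift? At the end H1 and C3 are held by Co1 in an agostic contact that is not drawn.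

I walk the three points now, beginning with the bond being made. C3-H1 is 1.63 Å at the saddle point and 1.16 Å in the second minimum. Next I check what H1 leaves behind. Co1-H1 is 1.49 Å in the transition state, against 1.46 Å in the first minimum and 1.77 Å in the second minimum. I do the same for the end carbon. Co1-C3 reads 2.10 Å at the saddle, against 2.06 Å in the first minimum and 2.22 Å in the second minimum. Then I turn to the alkene carbons. C2-C3 passes from 1.40 Å through 1.41 Å at the transition state to 1.50 Å. At the transition state Co1-C2 is 2.06 Å, in the second minimum 1.95 Å. I fix the path of the hydrogen with angles. At the transition state the angle C2-Co1-H1 comes to 89°. The angle Co1-H1-C3 is 84° at the saddle point.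

Last come the energies. The measure is gas-phase electronic energy, from the starting minimum. The climb costs a 9.0 kcal/mol barrier. One initial conformer stands behind the barrier. The step ends 1.8 kcal/mol above its start. That leaves a barrier of 7.2 kcal/mol for the way back. I add a note for my own reading of these figures. The electronic energies hold no zero-point energy, and a hydrogen moves in this step.

Which carbon ends on cobalt was set by the drawing and not found by the calculation.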